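The bonds to be made in `[F:1][C:8][F:6].CC(C)(CC#N)[C:2]#[CH:5]>>CC(C)(CC#N)[C:2]1=[CH:5][C@@:8]1([F:1])[F:6]` are C8-C5 and C8-C2, both from the same carbon, C8, to the two carbons of one triple bond; every pair of atoms joined in the reactants stays joined in the product. As drawn, from left to right, this step is an addition of a singlet carbene to an alkyne (a cyclopropene forms). The carbene `[F:1][C:8][F:6]` consists of three atoms: C8 in the middle, drawn with one single bond to F1 and one to F6, and with no formal charge on any atom. These two fluorine atoms are the only groups on C8, and they stay there: F1-C8 and C8-F6 are drawn single on both sides of the arrow. The alkyne `[CH:5]#[C:2]C(C)(C)CC#N` holds its triple bond between C2 and C5, at the end of its chain. C5 is the terminal carbon and bears one hydrogen. C2 bears no hydrogen; its substituent is attached through a quaternary carbon, which carries two methyl groups and a methylene group, and that methylene group in turn carries the cyano group. The carbon of the cyano group stands three bonds away from C2. The cyclopropene `CC(C)(CC#N)[C:2]1=[CH:5][C:8]1([F:1])[F:6]` has a three-membered ring. Its ring atoms are C2, C5 and C8. C5-C2, drawn triple in the alkyne, is drawn double in this ring. Counted by bond order, C5 has three bonds to C2 and one to hydrogen in the alkyne, and in the product two to C2, one to C8 and one to hydrogen. In the same way, C2 has three bonds to C5 and one to the quaternary carbon in the alkyne, and in the product two to C5, one to C8 and one to the quaternary carbon. C8 goes from two bonds to four, and in the product it bears the two fluorine atoms and the two ring carbons. The hydrogen stays on C5, the substituent stays on C2, and the methyl groups and the cyano group are drawn alike on both sides of the arrow. At B3LYP-D3(BJ)/def2-SVP in the gas phase: electronic energies, counted from the complex of the two partners; a bond's progress is the share made of its change in Wiberg bond order between the path's two ends. This step's barrier is 9.5 kcal/mol and its reaction energy -52.1 kcal/mol. At the saddle point C8-C5 measures 2.50 Å (bond order 0.35) and C8-C2 measures 1.95 Å (bond order 0.41). The 207 steps of its class, computed alike, have a median of 27% for how far the two forming bonds have come at the saddle point, and eight of ten lie between 20% and 36%; here it is 37% on the mean: this step lies at the upper edge of that span, within a point of its end. These steps split at their median reaction energy, -55.8 kcal/mol: the more downhill half has its saddle points at a median of 25%, the other half at 32%: in this class the bonds have come less far at the saddle points of the more downhill steps; this step is of the less downhill half. Three classes, computed alike and ordered by their median reaction energies, each with that median and, behind it, the median of how far the bonds have come at its saddle points: this step's class, 207 steps: -55.8 kcal/mol, 27%; a 1,3-dipolar cycloaddition of a diazo compound to an imine, 66 steps: -14.9 kcal/mol, 37%; an uncatalysed transfer of two hydrogens from an alcohol to a carbonyl group, 133 steps: +6.0 kcal/mol, 51%. Eight of ten or more of the steps of this step's class keep within 9 points of its median; allow for as much on a next step of the class; less far the more downhill that next step is.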